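Two groups flank the reacting atoms of the step `C[Se@:1](=[O:6])[CH2:3][CH2:4]c1cccc(F)c1>>C[Se:1][OH:6].Fc1cccc([CH:4]=[CH2:3])c1`: a selenium centre carrying a methyl group stands at one end of a two-carbon chain, and a fluorinated benzene ring stands at the other. The step drawn here, read from left to right, is a selenoxide syn elimination. The left side holds one molecule, `C[Se@:1](=[O:6])[CH2:3][CH2:4]c1cccc(F)c1`. In it, Se1 has a double bond to O6 and a single bond to the methylene carbon C3, and its configuration is drawn as defined. The neighbouring carbon, C4, is also a methylene carbon; it carries H4 and the ring, whose fluorine stands meta to the chain. The right side holds two molecules. One is `C[Se:1][OH:6]`, in which the methyl-bearing Se1 has a single bond to O6 and O6 carries the former H4. The other is the alkene `[CH2:3]=[CH:4]c1cccc(F)c1`, with C3 as its terminal methylene carbon and C4 as the alkene carbon bearing the ring. The new bond on the product side is H4-O6. The two bonds that are gone are H4-C4 and C3-Se1. C4-C3 rises to a double bond, and the selenium-oxygen bond is drawn double on the left and single on the right. Selenium has no defined configuration on the right side. The geometries, the harmonic frequencies and the energies all come from one level, B3LYP-D3(BJ)/def2-SVP in the gas phase; for both reaction energies the reactant side's energy is taken off the product side's: a difference between the separate, relaxed molecules of the two sides; the class is one in which one molecule becomes two; each species counts as an ideal gas at 1 atm, 298.15 K. This step's reaction energy is 1.6 kcal/mol in electronic energy and -13.4 kcal/mol in free energy: a correction of -15.0 kcal/mol. By itself the entropy term is -13.3 kcal/mol: each of the two products has translation and rotation of its own, where the one reactant had a single share; beside the entropy term stands -1.7 kcal/mol of zero-point energy and thermal enthalpy. Leaving the class aside and counting all 8,144 computed steps in which one molecule becomes two, none larger than 24 non-hydrogen atoms, -15.1 kcal/mol is the median correction, and from -17.1 kcal/mol to -13.3 kcal/mol lie four in five; where no class is known, take 15.1 kcal/mol off the electronic reaction energy and keep a margin of 2.0 kcal/mol. The margin is too narrow for some kinds of splitting, though, which take off about 18 kcal/mol. Counting this class alone, 106 steps give a median correction of -15.1 kcal/mol, four in five between -16.4 kcal/mol and -14.1 kcal/mol; the step told here stands inside that range. With the class known, take 15.1 kcal/mol off a further step's electronic reaction energy to get the one in free energy, with a margin of 1.3 kcal/mol, as far as that range reaches from the median; such a margin covers the correction alone and says nothing of how accurate either reaction energy is. For this step the coarser estimate is -13.5 kcal/mol, the computed value -13.4 kcal/mol: 0.1 kcal/mol away, inside the coarser rule's margin of 2.0 kcal/mol. With the class known, 1.6 kcal/mol less 15.1 kcal/mol comes to -13.5 kcal/mol, which leaves 0.1 kcal/mol to the computed -13.4 kcal/mol, inside the class's margin of 1.3 kcal/mol; of the two rules neither lands nearer.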